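What is meant by "the barrier" of the step `c1c(-c2[nH]c(nn2)S(=O)(=O)C)cc2[n:9]cc(cc2c1)Br.[CH3:3][Br:2]>>c1([nH]c(-c2cc3[n+:9](cc(cc3cc2)Br)[CH3:3])nn1)S(C)(=O)=O.[Br-:2]`?

N9-C3 forms and C3-Br2 breaks. In kind, the step is a halide displacement at carbon by a pyridine-type nitrogen. On the left stand two neutral molecules: the substrate, with N9 as a ring nitrogen bonded to two ring carbons, and the bromomethane, with C3 bonded to Br2. On the right N9 bears the methyl group and a formal positive charge, and Br2 stands alone as bromide with a negative charge. The bromine on the ring, the methylsulfonyl group and the five-membered ring are the same on both sides. How high is the saddle point between these two sides? What does the number become when the kind of energy changes? From where is it counted?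

For the numbers here, counting starts at the isolated molecules, with gas-phase electronic energy, unless noted. The source of energies and structures is OrbMol v2 (a neural network potential). The step faces a barrier that comes to 31.2 kcal/mol in electronic energy above the separate molecules. One initial conformer stands behind the barrier.

The next question is the kind of energy. In the treatment of low modes after Grimme, the entropy of each vibration lies between that of a harmonic oscillator and that of a free rotor, the softer the vibration the closer to the rotor, while zero-point energy and enthalpy stay harmonic. The barrier from the separate molecules rises by 13.1 kcal/mol once free energy (Grimme's treatment of low modes, at 298 K and 1 atm) replaces electronic energy. On this scale the step carries a barrier that comes to 44.3 kcal/mol in free energy above the separated molecules.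

The remaining question is the zero. Two partners offer two of them: the separate molecules, or the minimum that the substrate and the bromomethane form as one unit. How far apart do these two zeros lie? Counting from the complex of both partners instead of the separated molecules puts 7.4 kcal/mol on the electronic barrier. The same saddle point then shows a barrier that comes to 38.6 kcal/mol in electronic energy above the two partners' complex. Beside it stands a barrier that comes to 40.3 kcal/mol in free energy above the complex of both partners. The potential mimics ωB97M-V with def2-TZVPD.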